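Vinyl member: `C=C/[CH:9]=[N+:3](/C)[O-:8].FC(F)[C:5]#[CH:2]>>C=C[C@@H:9]1[N:3](C)[O:8][C:5](C(F)F)=[CH:2]1`

Cyclopropyl member: `C/[N+:3]([O-:8])=[CH:9]/C1CC1.FC(F)[C:5]#[CH:2]>>C[N:3]1[O:8][C:5](C(F)F)=[CH:2][C@H:9]1C1CC1`

Taken from left to right as drawn, the one reaction is a 1,3-dipolar cycloaddition of a nitrone to an alkyne and so is the other.

Same in both: the left-hand side holds the alkyne, with a hydrogen on C2 and a difluoromethyl group on C5, and a nitrone with a methyl group on N3 and a double bond between N3 and C9. N3 carries a formal plus charge, O8 a formal minus charge. The right-hand side of each reaction is a single molecule with a ring of five atoms: C9, N3, O8, C5 and C2. Two bonds form, C9-C2 and O8-C5. C9-N3 drops to a single bond. C2-C5, a triple bond on the left-hand side, stands as a double bond in the ring. The formal charges on N3 and O8 are gone on the right-hand side. The one group that changes is the substituent on C9: a vinyl group in the vinyl member, a cyclopropyl group in the cyclopropyl member. On both sides it sits directly on C9, an atom whose bonds change: on the left-hand side on the carbon end of the C9-N3 double bond, on the right-hand side on the ring carbon that holds the new C9-C2 bond.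

The four reaction energies are electronic energies, computed for the gas phase; right-hand side less left-hand side, taken between the separate, relaxed molecules of the two sides: that is either member's reaction energy; at neither level is a structure relaxed again: reactants and products stand as optimised at B3LYP-D3(BJ)/def2-SVP; two reaction energies within 1.0 kcal/mol of each other are too close to call; otherwise the more negative one is named as the lower.

At B3LYP-D3(BJ)/def2-SVP, -46.0 kcal/mol is computed as the reaction energy of the vinyl member, -53.1 kcal/mol as that of the cyclopropyl member, so that the cyclopropyl member lies 7.1 kcal/mol lower.

The vinyl member's reaction energy at ωB97M-V/def2-TZVP amounts to -48.7 kcal/mol, the cyclopropyl member's to -53.6 kcal/mol; the difference comes to 4.9 kcal/mol, and the lower value belongs to the cyclopropyl member.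

Subtracting the vinyl member's reaction energy from the cyclopropyl member's gives the energy of a formal exchange: the cyclopropyl member's reaction forwards, the vinyl member's backwards.

The step from B3LYP-D3(BJ)/def2-SVP to ωB97M-V/def2-TZVP changes the reaction energy of the vinyl member by -2.7 kcal/mol and that of the cyclopropyl member by -0.5 kcal/mol: the difference goes from -7.1 kcal/mol to -4.9 kcal/mol, a change of 2.2 kcal/mol.

In this class, where 293 pairs of 297 reactions are counted, by size, reaction energies shift by 0.9 kcal/mol in the median and differences change by 0.7 kcal/mol; eight in ten differences change by no more than 1.9 kcal/mol; a lower member is named at B3LYP-D3(BJ)/def2-SVP in 188 pairs; at ωB97M-V/def2-TZVP that member stays lower in 174, gives way in none, and the call is too close in 14; that count includes this pair.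

For a pair of the class that was not counted, take the difference at ωB97M-V/def2-TZVP to be its value at B3LYP-D3(BJ)/def2-SVP: within 1.9 kcal/mol of that value eight times out of ten; in 174 of the 188 ranked pairs the lower member stays the same; one reaction energy alone shifts by 0.9 kcal/mol in the median, more than the 0.7 kcal/mol of a difference but short of double; the accuracy of either level is not what these counts test.

The rule, applied to this pair, misses by 2.2 kcal/mol, outside the 1.9 kcal/mol allowed; the ranking is the same both times: the cyclopropyl member lies lower at B3LYP-D3(BJ)/def2-SVP and at ωB97M-V/def2-TZVP.

How often such an estimate holds was counted on some computed cases of the class; for further cases it may hold less often.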